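`c1cc(-c2ccoc2)[n:8][c:3]([N:9]=[N+:2]=[N-:4])c1>>c1cc(-c2ccoc2)[n:8]2[n:4][n:2][n:9][c:3]2c1`

`O=C(c1ccc[c:3]([N:9]=[N+:2]=[N-:4])[n:8]1)C(F)(F)F>>O=C(c1ccc[c:3]2[n:9][n:2][n:4][n:8]12)C(F)(F)F`

One class holds both reactions shown: taken from left to right as drawn, either one is an azide-tetrazole ring closure.

The 3-furyl member and the trifluoroacetyl member react at the same five labelled atoms. On the left-hand side of each stands a pyridine ring carrying an azide group: the ring carbon C3 is bonded to the ring nitrogen N8 and bears the chain N9, N2, N4, attached through N9, with a formal positive charge on N2 and a formal negative charge on the terminal N4. On the right-hand side of each stands a bicyclic isomer, in which a tetrazole ring is fused to the six-membered ring and the two rings share N8 and C3. The one bond that the right-hand side has and the left-hand side lacks is N8-N4, which joins the end of the chain to the ring nitrogen. This new bond closes a ring of five atoms. No bond is gone as drawn; the formal charges on N2 and N4 are gone. C3-N9 gains double-bond character. The one group that is changed stands on the ring carbon at the other side of N8 from C3: a 3-furyl group, bonded through a furan ring carbon, in the 3-furyl member, and a trifluoroacetyl group, bonded through its carbonyl carbon, in the trifluoroacetyl member. On both sides of each reaction this group sits next to N8, one of the atoms whose bonds change.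

Two reaction energies within 1.0 kcal/mol of each other are too close to call; otherwise the more negative one is named as the lower; right-hand side less left-hand side, taken between the reactant and the product, each at its lowest located minimum: that is either member's reaction energy; structures are not part of the comparison: reactants and products are the gas-phase ones in both media; what is compared throughout is the electronic reaction energy at B3LYP-D3(BJ)/def2-SVP.

The 3-furyl member has a reaction energy of 0.0 kcal/mol in the gas phase, the trifluoroacetyl member one of 8.5 kcal/mol: a difference of 8.5 kcal/mol, and the 3-furyl member lies lower.

Taken in a conductor-like polarizable continuum model of acetonitrile, the reaction energy is -4.6 kcal/mol in the 3-furyl member's case and 3.4 kcal/mol in the trifluoroacetyl member's: a difference of 8.0 kcal/mol, and the 3-furyl member lies lower.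

On paper, the trifluoroacetyl member's reaction forwards and the 3-furyl member's backwards add up to an exchange, whose energy is the trifluoroacetyl member's reaction energy less the 3-furyl member's.

The shifts from the gas phase to the conductor-like model of acetonitrile are -4.6 kcal/mol (the 3-furyl member) and -5.1 kcal/mol (the trifluoroacetyl member): the difference goes from +8.5 kcal/mol to +8.0 kcal/mol, a change of 0.5 kcal/mol.

The count for this class covers 217 pairs built from 176 reactions: by size, reaction energies shift by 5.8 kcal/mol in the median and differences change by 0.4 kcal/mol; eight in ten differences change by no more than 0.7 kcal/mol; for the 57 pairs that can be ranked in the gas phase, the ranking in the conductor-like model of acetonitrile is the same in 43, reversed in none and too close to call in 14; that count includes this pair.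

If the pair is a new one of this class, take the difference in the conductor-like model of acetonitrile to be its value in the gas phase: within 0.7 kcal/mol of that value eight times out of ten; the lower member stays the lower in 43 of 57 pairs that can be ranked; one reaction energy alone shifts by 5.8 kcal/mol in the median, at least double the 0.4 kcal/mol of a difference; what is measured is the change of medium, not the error of the continuum model.

Held against that rule, this pair's difference changes by 0.5 kcal/mol, within the rule's 0.7 kcal/mol; in the gas phase as in the conductor-like model of acetonitrile, the lower reaction energy belongs to the 3-furyl member.

How often such an estimate holds was counted on some computed cases of the class; for further cases it may hold less often.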